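Look at the drawing before any number: `C[C:6]([CH:9]=[CH2:4])=[CH2:3].C/[N:2]=[CH:5]/C1OCCO1>>C[C:6]1=[CH:9][CH2:4][C@H:5](C2OCCO2)[N:2](C)[CH2:3]1`. The diene carbon C6 carries the methyl group, and the fluoro diene `[CH2:4]=[CH:9][C:6](=[CH2:3])F` has a fluorine atom on that same carbon. The imine `C/[N:2]=[CH:5]/C1OCCO1` has a methyl group on N2 and a five-membered ring with two oxygens on C5. C3-N2 forms and C4-C5 forms, and a six-membered ring closes. C6 takes on no new bond, but it stands right beside C3 and is joined through C9 to C4.

The forecaster reasoned that the methyl group would raise the diene's occupied frontier level and put extra density on both ends of the diene, C4 included. It reasoned that fluorine would pull density out of the diene skeleton and stiffen the framework that would have to twist. The forecaster expected the fluoro diene to need more distortion and to be less nucleophilic toward C5, and it concluded that the methyl member would have the lower barrier. For the size of the gap, the forecaster reasoned that C6 would form no bond of its own and that fluorine's pi donation would partly offset its inductive pull.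

The level is ωB97M-V/def2-TZVP//B3LYP-D3(BJ)/def2-SVP in the gas phase, the energies are given in electronic energy and a barrier is counted from the separated molecules, unless something else is named. The members are compared by their endo transition states, and the exo ones are left out. On the ranking of the two members, the blind forecast that the methyl member would have the lower barrier holds: the barrier in electronic energy above the separated molecules at ωB97M-V/def2-TZVP//B3LYP-D3(BJ)/def2-SVP in the gas phase for the methyl member, 26.1 kcal/mol, is lower than that for the fluoro member, 27.8 kcal/mol. The blind forecast of 1.5 kcal/mol for the gap by which the methyl member would lie below the other, both barriers taken in electronic energy above the separated molecules at ωB97M-V/def2-TZVP//B3LYP-D3(BJ)/def2-SVP in the gas phase, came out 0.2 kcal/mol too small, which counts as a hit. Read from one member to the other, the barrier in electronic energy above the separated molecules at ωB97M-V/def2-TZVP//B3LYP-D3(BJ)/def2-SVP in the gas phase of the fluoro member lies 1.7 kcal/mol above that of the methyl member.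

Now to the transition states, starting at the atom beside the change. That atom is C3, the end of the diene that closes onto N2. Charges are IAO charges and bond orders are Wiberg bond orders in the IAO basis, at B3LYP-D3(BJ)/def2-SVP. At this end of the diene, the charge on C3 at the transition state of the fluoro member, -0.24 e, is more negative than that at the transition state of the methyl member, -0.20 e. For the two forming bonds and the other reacting atoms, the two members are about the same in the mean share of their change in bond order that the two forming bonds have made, the charge on C4, the charge on C5, the charge on N2 and the synchronicity, all at the transition state. The transition state is early in both members.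

The step ends at the ring products `CC1=CC[C@H](C2OCCO2)N(C)C1` and `CN1CC(F)=CC[C@@H]1C1OCCO1`, and the reaction energy in electronic energy between the separate, relaxed molecules of the two sides at ωB97M-V/def2-TZVP//B3LYP-D3(BJ)/def2-SVP in the gas phase for the methyl member, -35.1 kcal/mol, and that for the fluoro member, -34.8 kcal/mol, are about the same. The energies of the geometry step can be read the same way, and there the barrier in electronic energy above the separated molecules at B3LYP-D3(BJ)/def2-SVP in the gas phase for the methyl member, 18.1 kcal/mol, is lower than that for the fluoro member, 19.6 kcal/mol.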